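`O=[N+]([O-])/[CH:3]=[CH:8]/[CH:4]=[CH2:7].C/[N:6]=[CH:2]/C1CC1`

Start with the drawing. One molecule is common to both reactions: `O=[N+]([O-])/[CH:3]=[CH:8]/[CH:4]=[CH2:7]`. Its end atom C3 carries the nitro group, and its other end atom C7 is a methylene end. The partner is an imine with a methyl group on N6, and it comes in two forms: `C/[N:6]=[CH:2]/C1CC1` has a cyclopropyl group on C2, and `C/[N:6]=[CH:2]/C1OCCO1` has a 1,3-dioxolan-2-yl group on C2.

Which atoms are joined? The reaction as drawn for the cyclopropyl member is `O=[N+]([O-])/[CH:3]=[CH:8]/[CH:4]=[CH2:7].C/[N:6]=[CH:2]/C1CC1>>C[N:6]1[C@@H:3]([N+](=O)[O-])[CH:8]=[CH:4][CH2:7][C@H:2]1C1CC1`. Two bonds form, C7-C2 and C3-N6, and a ring of six atoms closes. C8-C3, C7-C4 and C2-N6 each drop to a single bond, and C4-C8 rises to a double bond. The varied group stands on C2, an atom that gains a bond.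

What should such a change do? The forecaster reasoned that the nitro group would leave the diene short of electrons and that the imine would have to supply them. It reasoned that the cyclopropyl ring would act as a mild donor and raise the imine's filled orbital. It thought the two oxygens of the 1,3-dioxolan-2-yl group would withdraw electron density from C2. The forecaster expected the cyclopropyl member to have the lower barrier. It guessed a definite size for the gap as well.

Unless the sentence names something else, read every energy as electronic energy at ωB97M-V/def2-TZVP on geometries from B3LYP-D3(BJ)/def2-SVP in the gas phase and every barrier as measured from the separated molecules. On the ranking of the two members, the blind forecast that the cyclopropyl member would have the lower barrier does not hold: the barrier in electronic energy above the separated molecules at ωB97M-V/def2-TZVP//B3LYP-D3(BJ)/def2-SVP in the gas phase for the cyclopropyl member, 24.6 kcal/mol, is higher than that for the 1,3-dioxolan-2-yl member, 23.1 kcal/mol. The blind forecast of 2.0 kcal/mol for the gap by which the cyclopropyl member would lie below the other, both barriers taken in electronic energy above the separated molecules at ωB97M-V/def2-TZVP//B3LYP-D3(BJ)/def2-SVP in the gas phase, came out 3.5 kcal/mol too large.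

Between the two members, the barrier in electronic energy above the separated molecules at ωB97M-V/def2-TZVP//B3LYP-D3(BJ)/def2-SVP in the gas phase of the cyclopropyl member lies 1.5 kcal/mol above that of the 1,3-dioxolan-2-yl member.

The change was made on C2. The next question is what C2 carries at the transition state. By bond order is meant the Wiberg bond order in the IAO basis, by charge the IAO charge, at B3LYP-D3(BJ)/def2-SVP. In the optimised structures, the charge on C2 at the transition state of the 1,3-dioxolan-2-yl member, -0.02 e, is more negative than that at the transition state of the cyclopropyl member, 0.03 e.

What about the two new bonds and the atoms at their other ends? C7 pairs with C2, and N6 pairs with C3. The two members are about the same in the mean share of their change in bond order that the two forming bonds have made, the charge on C7, the charge on C3 and the charge on N6, all at the transition state.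

How evenly do C7-C2 and C3-N6 change in each member? The synchronicity at the transition state of the cyclopropyl member, 0.94, is larger than that at the transition state of the 1,3-dioxolan-2-yl member, 0.84.

Where does the step end? The two products are `C[N:6]1[C@H:2](C2CC2)[CH2:7][CH:4]=[CH:8][C@@H:3]1[N+](=O)[O-]` and `C[N:6]1[C@H:2](C2OCCO2)[CH2:7][CH:4]=[CH:8][C@@H:3]1[N+](=O)[O-]`, each a ring of six atoms with the nitro group on C3 and the varied group on C2. The reaction energy in electronic energy between the separate, relaxed molecules of the two sides at ωB97M-V/def2-TZVP//B3LYP-D3(BJ)/def2-SVP in the gas phase for the cyclopropyl member, -33.8 kcal/mol, is higher than that for the 1,3-dioxolan-2-yl member, -41.0 kcal/mol.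

With the geometries' own method, how do the two barriers stand? The barrier in electronic energy above the separated molecules at B3LYP-D3(BJ)/def2-SVP in the gas phase for the 1,3-dioxolan-2-yl member, 14.1 kcal/mol, is lower than that for the cyclopropyl member, 17.8 kcal/mol.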